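`O=[C:1]1[CH2:7][CH:9]=[C:4](c2ncco2)[C@H:3](c2ccccc2)[O:6]1>>O=[C:1]=[O:6].c1ccc(/[CH:3]=[C:4](\c2ncco2)[CH:9]=[CH2:7])cc1`

`O=[C:1]1[CH2:7][CH:9]=[C:4](Cl)[C@H:3](c2ccccc2)[O:6]1>>O=[C:1]=[O:6].Cl/[C:4]([CH:9]=[CH2:7])=[CH:3]\c1ccccc1`

As drawn, from left to right, either reaction is a retro-hetero-Diels-Alder loss of carbon dioxide from a 3,6-dihydro-2-pyranone to a diene.

One substituent separates the two reactants: the oxazol-2-yl member has an oxazol-2-yl ring on C4, and the chloro member has a chlorine atom on that same carbon. Everything else in the two drawings is alike. Each reactant is a six-membered ring of C1, C7, C9, C4, C3 and O6. C1 is the carbonyl carbon of a cyclic ester, bonded to the ring oxygen O6 and to the methylene carbon C7. C7 is joined to C9, C9 is joined to C4 by the ring's one carbon-carbon double bond, and C3 links C4 to O6 and carries a phenyl group and a hydrogen. In both members C7-C1 breaks and C3-O6 breaks, and no new bond forms between atoms that were apart. C7-C9 rises to a double bond, C4-C3 rises to a double bond, C9-C4 drops to a single bond, and O6-C1 rises to a double bond. The varied group stays on C4 throughout. C4 belongs to neither broken bond; it stands next to C3, an atom of the C3-O6 bond. The products are carbon dioxide, made of C1, its carbonyl oxygen and O6, and a diene running C7, C9, C4, C3, with a terminal methylene at C7, the phenyl group on C3 and the oxazol-2-yl ring or the chlorine atom on C4.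

Both kinds of energy rest on the geometries computed at B3LYP-D3(BJ)/def2-SVP, and the harmonic frequencies are computed there too; every barrier below is computed at B3LYP-D3(BJ)/def2-SVP in the gas phase; the two barriers have the same kind of zero: the reactant at its lowest located minimum; no lower barrier is named where the two lie within 1.0 kcal/mol; 298.15 K and 1 atm, ideal gas, are the conditions of the free energies. In electronic energy one finds a barrier of 36.6 kcal/mol for the oxazol-2-yl member and of 35.0 kcal/mol for the chloro member, a gap of 1.6 kcal/mol with the chloro member as the lower. In free energy, the oxazol-2-yl member has a barrier of 33.9 kcal/mol and the chloro member one of 32.6 kcal/mol; the chloro member's is the lower by 1.3 kcal/mol. Between electronic energy and free energy the two barriers move by -2.7 kcal/mol (the oxazol-2-yl member) and -2.4 kcal/mol (the chloro member); the chloro member's barrier less the oxazol-2-yl member's makes a gap of -1.6 kcal/mol before the change and of -1.3 kcal/mol after, a move of 0.3 kcal/mol. Taking the counted pairs of the class together, 387 pairs of 306 reactions, a single barrier moves by a median of 2.1 kcal/mol, the gap of a pair by a median of 0.5 kcal/mol, signs left aside; eight of ten gaps stay within 1.1 kcal/mol; the order that is called in electronic energy, in 267 pairs, stands in free energy in 242, is turned round in 1 and is too close to call in 24; the count takes in this pair too. With a further pair of the class in view, the gap in free energy is usually found within 1.1 kcal/mol of the gap in electronic energy; against a gap's 0.5 kcal/mol, a barrier's own median move is 2.1 kcal/mol: twice as much or more; these numbers leave aside how near the harmonic treatment comes to the truth. With 0.3 kcal/mol, the move of this pair's gap lies within the allowance of 1.1 kcal/mol; the pair's order holds: the chloro member has the lower barrier in electronic energy and in free energy.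

How often such an estimate holds was counted on some computed cases of the class; for further cases it may hold less often.

Outside that comparison, on the same geometries, the more reliable ωB97M-V/def2-TZVP gives electronic barriers of 42.9 kcal/mol for the oxazol-2-yl member and 42.6 kcal/mol for the chloro member. By those values the two barriers are too close to rank. In free energy, by the same corrections as above, they become 40.2 kcal/mol for the oxazol-2-yl member and 40.2 kcal/mol for the chloro member, so there the two barriers are too close to rank.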